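`COc1ccccc1[C:9]1=[C:2](C#N)[C@H:8]2O[C@@H:4]1[CH:7]=[CH:3]2>>COc1ccccc1[C:9]#[C:2]C#N.o1[cH:8][cH:3][cH:7][cH:4]1`

`C[Si](C)(C)O[C:9]1=[C:2](C#N)[C@@H:8]2O[C@H:4]1[CH:7]=[CH:3]2>>C[Si](C)(C)O[C:9]#[C:2]C#N.o1[cH:8][cH:3][cH:7][cH:4]1`

The two reactions drawn here belong to one class: read from left to right, each is a retro-Diels-Alder loss of an alkyne from a 7-oxanorbornadiene to a furan.

Both reactants share one bicyclic skeleton: a six-membered carbon ring of C9, C2, C8, C3, C7 and C4, with an oxygen atom bridging C8 and C4. The ring holds two carbon-carbon double bonds, C9-C2 and C3-C7. C2 carries a cyano group, and C8, C3, C7 and C4 each carry one hydrogen. In both reactions two bonds break, C8-C2 and C4-C9, and no new bond forms between unbonded atoms. C9-C2 becomes the triple bond of the alkyne. C3-C7 drops to a single bond, while C8-C3 and C7-C4 each rise to a double bond. With the bridging oxygen, C8, C3, C7 and C4 make up the five-membered ring of furan, a product of both reactions. The one group changed sits on C9, an atom that loses a bond, as C9 is one end of C4-C9. In the 2-methoxyphenyl member, C9 is bonded to a carbon of a benzene ring, and the neighbouring ring carbon bears a methoxy group. In the trimethylsiloxy member, C9 is bonded to an oxygen atom, which in turn is bonded to a silicon atom bearing three methyl groups. The other product in each reaction is an alkyne with the cyano group on C2 and the changed group on C9.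

All barriers here come from one level, B3LYP-D3(BJ)/def2-SVP, in the gas phase; the geometries come from B3LYP-D3(BJ)/def2-SVP for both kinds of energy, the harmonic frequencies from the same level; gaps of 1.0 kcal/mol or less are left uncalled; the zero of both barriers is the reactant at its lowest located minimum; the free energies are for 298.15 K, each molecule taken as an ideal gas at 1 atm. The 2-methoxyphenyl member's barrier stands at 33.4 kcal/mol and the trimethylsiloxy member's at 37.0 kcal/mol in electronic energy; the 2-methoxyphenyl member's is the lower by 3.6 kcal/mol. In free energy the calculation gives 30.1 kcal/mol for the 2-methoxyphenyl member and 32.9 kcal/mol for the trimethylsiloxy member: the two lie 2.8 kcal/mol apart, and the 2-methoxyphenyl member has the lower barrier. The barriers move by -3.3 kcal/mol for the 2-methoxyphenyl member and by -4.1 kcal/mol for the trimethylsiloxy member between electronic energy and free energy; taken as the trimethylsiloxy member's barrier less the 2-methoxyphenyl member's, the gap is +3.6 kcal/mol in electronic energy and +2.8 kcal/mol in free energy, a move of 0.8 kcal/mol. Among 202 counted pairs that 157 reactions of the class form, the same change of the kind of energy moves a barrier by 3.7 kcal/mol in the median and a pair's gap by 0.2 kcal/mol, sizes without sign; eight of ten gaps move by 0.5 kcal/mol or less; among the 95 pairs with a called gap in electronic energy the order is the same in free energy for 82, the other way round for none and too close to call for 13; this pair is among those counted. With a further pair of the class in view, carry the gap over from electronic energy to free energy unchanged and allow 0.5 kcal/mol, which covers eight cases of ten; a single barrier is another matter: its median move, 3.7 kcal/mol, is at least twice the gap's, 0.2 kcal/mol; the 0.5 kcal/mol comes from the spread of the gaps' moves and says nothing of the error of the harmonic treatment. This pair's own move of the gap, 0.8 kcal/mol, lies beyond the 0.5 kcal/mol that covers eight cases of ten; the 2-methoxyphenyl member has the lower barrier in electronic energy and in free energy alike: the order holds.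

How often such an estimate holds was counted on some computed cases of the class; for further cases it may hold less often.

Outside that comparison, on the same geometries, the more reliable ωB97M-V/def2-TZVP gives electronic barriers of 40.5 kcal/mol for the 2-methoxyphenyl member and 45.0 kcal/mol for the trimethylsiloxy member.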